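Problem. A four-membered ring opens to a chain: `N[N:6]1[N:5]=[C:9](N)[CH2:4]1>>N/[N:6]=[N:5]/[C:9](N)=[CH2:4]`. How high is the barrier of this step, and what is its reaction energy? The answer is wanted in the following convention. The RGD1 data set reports no path followed from this saddle point at a DFT level; it assigned the saddle point to this reaction with a trained classifier. The saddle point and the energies are the set's: electronic energies at B3LYP-D3/TZVP in the gas phase, each side as the set optimised it. Ours, at B3LYP-D3(BJ)/def2-SVP on the set's geometries, are the bond orders (Wiberg, IAO basis) and the IAO charges. The direction told here is the opposite of the one that the set lists, and the barrier at the set's level is counted from the set's own energies of the saddle point and of the side told here as the reactant.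

Which bonds change? The reactant `N[C:9]1=[N:5][N:6](N)[CH2:4]1` is a ring made of C4, N6, N5 and C9. N6 carries an amino group, and so does C9. In the product `[CH2:4]=[C:9](N)/[N:5]=[N:6]/N` the ring is gone. C4-N6 breaks. C9-C4 rises to a double bond, C9-N5 drops to a single bond, and N5-N6 rises to a double bond. No bond forms.

What would one expect from the structures alone? The forecaster reasoned that the small ring gives up its tension as the breaking bond stretches. It reasoned that the two amino groups would give the breaking bond some polar character and stabilise the transition state. The forecaster thought that the product would profit from conjugation running from the amino group into the azo unit, and that the nitrogen-nitrogen single bond would gain by becoming a double bond. The barrier should therefore be smaller than that of a plain carbocyclic ring opening, though the forecaster thought that the cleavage of a sigma bond would keep a price on it. The breaking bond was expected to be clearly stretched at the saddle point.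

What kind of transition state is it? The reacting atoms form a ring of four atoms. The optimised saddle point has C4-N6 at 1.97 Å at the transition state, with a bond order of 0.62 for C4-N6. On how much of the change is made: C4-N6 has made 38% of its change in bond order, and this is an early transition state. Now the length of that bond. The blind forecast of 2.05 Å for C4-N6 at the transition state is 0.08 Å longer than the calculated value and counts as a hit.

What of the other three bonds? The calculation finds a bond order of 1.19 for C9-C4, a bond order of 1.51 for C9-N5 and a bond order of 1.17 for N5-N6.

How high is the climb? The computed energies give a barrier of 14.2 kcal/mol above the reactant. The blind forecast of 27.0 kcal/mol for the barrier lies 12.8 kcal/mol over the calculated value.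

Where does the product lie? The step has a -25.3 kcal/mol reaction energy. For the way back the calculation has a 39.4 kcal/mol reverse barrier above the product.

In short: a barrier of 14.2 kcal/mol above the reactant at B3LYP-D3/TZVP; a reaction energy of -25.3 kcal/mol at B3LYP-D3/TZVP.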